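`C=C/[CH:1]=[N+:8](/C)[O-:6].C/[CH:5]=[CH:3]/[N+](=O)[O-]`

The bonds we have to make are C1-C5 and O6-C3, in the reaction `C=C/[CH:1]=[N+:8](/C)[O-:6].C/[CH:5]=[CH:3]/[N+](=O)[O-]>>C=C[C@@H:1]1[N:8](C)[O:6][C@@H:3]([N+](=O)[O-])[C@@H:5]1C`. In the same step, C1-N8 drops to a single bond, and C5-C3 drops to a single bond. Let us read the left-hand molecule atom by atom. C1 carries the vinyl group and a hydrogen, and it is doubly bonded to N8. N8 carries a methyl group and the formal positive charge, and it is bonded to O6, which carries the formal negative charge. Now the right-hand molecule. C5 carries a methyl group, C3 carries the nitro group, and each has one hydrogen. C1 is to be joined to C5, the carbon with the methyl group, and O6 is to be joined to C3, the carbon with the nitro group. N8 and O6 stay bonded to each other, so C1, N8, O6, C3 and C5 make up a ring of five atoms in the product as drawn. Each of the three ring carbons is a stereocentre there, and the vinyl group stays on C1.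

The step drawn here, read from left to right, is a 1,3-dipolar cycloaddition of a nitrone to an alkene.

The path we follow runs through the endo transition state, with the nitro group as the reference group. Before we walk along it, we settle our terms. Throughout, energies are given in electronic energy at B3LYP-D3(BJ)/def2-SVP in the gas phase and a barrier is counted from the complex of the two partners, unless something else is named. In what follows, by bond order is meant the Wiberg bond order in the IAO basis.

Our eyes go to C1 and C5, and to O6 and C3. The point at 2% of the stretch of the path in which the bonds change has an electronic energy at B3LYP-D3(BJ)/def2-SVP in the gas phase of 6.9 kcal/mol above the complex of the two partners, with 2.76 Å for C1-C5 (bond order 0.06), 2.51 Å for O6-C3 (0.06). The path has a single stage.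

Where does the transition state lie? The transition state comes at 53% of the stretch of the path in which the bonds change. How high does it stand? The calculation gives a barrier of 20.4 kcal/mol above the complex of the two partners, in electronic energy at B3LYP-D3(BJ)/def2-SVP in the gas phase. Beside it stands a barrier of 22.2 kcal/mol above the complex of the two partners, in electronic energy at ωB97M-V/def2-TZVP//B3LYP-D3(BJ)/def2-SVP in the gas phase. How far have the new bonds come there, by bond order? Early or late is judged here by the bond orders: on average the two forming bonds have come 44% of their way at the transition state (early under 40%, late over 60%), which makes it central; the place on the way, in per cent of the stretch, is a second measure.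

We turn back to C1-C5 and O6-C3. The point at 75% of the stretch of the path in which the bonds change has an electronic energy at B3LYP-D3(BJ)/def2-SVP in the gas phase of 12.8 kcal/mol above the complex of the two partners, with 1.76 Å for C1-C5 (bond order 0.78), 1.83 Å for O6-C3 (0.63). The point at 75% of that stretch is not the path's end: its energy stands 25.2 kcal/mol above the minimum at the product end of the path. The calculation assigns the step a reaction energy of -12.4 kcal/mol between the minima at the two ends of the path, in electronic energy at B3LYP-D3(BJ)/def2-SVP in the gas phase. This step's reaction energy is better taken from ωB97M-V/def2-TZVP, which on the same geometries gives -21.9 kcal/mol.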